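The forecaster judged the acetyl methylimidazolium to be very reactive. The reaction as drawn is `c1c(cc(c(O)c1)[C@]1(c2ccc(cc2NC1=O)C(F)(F)F)[OH:3])OC.[n+:1]1([C:9](=O)C)cn(cc1)C.O=C(C)[O-:4]>>Oc1c([C@]2(c3ccc(C(F)(F)F)cc3NC2=O)[O:3][C:9](=O)C)cc(cc1)OC.[OH:4]C(C)=O.c1cn(c[n:1]1)C`. The step is an acyl transfer from an acyl imidazolium ion to an alcohol, with a carboxylate taking the proton. The forecaster was shown the drawings, the changing bonds, the method and the questions, and no number.

The drawn atoms come next. O3 is the hydroxyl oxygen of the substrate and carries H3. C9 is the acetyl carbon, bonded to N1 of the positively charged ring. O4 belongs to the acetate. O3-C9 and H3-O4 form, while C9-N1 and O3-H3 break.

What should set the height of the barrier? The forecaster reasoned that the positive ring would make C9 strongly electron-poor. It also reasoned that the neutral imidazole would be an excellent leaving group. The forecaster expected the acetate to be strongly basic in the gas phase, to pull on H3 and to raise the nucleophilicity of O3. Two things should oppose this. The forecaster assumed a tightly bound ion pair whose charge would have to be partly reorganised. The forecaster thought that the electron-poor surroundings of O3 would reduce its nucleophilicity. The forecaster concluded that charge neutralisation would favour the step strongly.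

What should the transition state look like? The forecaster pictured O3 at a long partial-bond distance from C9. The forecaster expected C9-N1 to be stretched only moderately, since addition would run ahead of full departure of the leaving group.

How high does the barrier lie, then? The source of geometries and energies is OrbMol v2 (a neural network potential). The potential was fitted to ωB97M-V/def2-TZVPD. Electronic energies were corrected by a small network trained on similar steps at the potential's target DFT level. The scale is gas-phase electronic energy, from the starting minimum; at the start of the path the molecules lie together as one complex. The step comes out with an 8.2 kcal/mol barrier. The blind guess of 11.0 kcal/mol for the barrier was 2.8 kcal/mol too high. Next comes a reaction energy of -15.2 kcal/mol from one end of the path to the other, where the products lie together as one complex. The start is one located arrangement of the partners, in one conformer, which need not be the lowest.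

Where does the proton stand? The computation gives O3-H3 of length 1.04 Å at the reactant end and an O3-H3 distance of 1.57 Å in the transition state. On the acetate side, H3 and O4 have H3-O4 at 1.02 Å at the saddle and an H3-O4 distance of 1.01 Å at the end of the path.

How far have the bonds changed? The Wiberg bond orders were computed with GFN2-xTB. The two bonds to the proton carry an O3-H3 bond order of 0.13 at the saddle point and an H3-O4 bond order of 0.71. The two bonds at the acetyl carbon carry an O3-C9 bond order of 0.33 and a C9-N1 bond order of 0.85.

How close do O3 and C9 come? The optimised structures have O3-C9 at 1.36 Å at the path's product end and an O3-C9 distance of 1.99 Å at the saddle point. The guess of 1.80 Å for O3-C9 was 0.19 Å too short.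

What remains is the bond to the ring nitrogen. Here the computed geometries show C9-N1 of length 1.45 Å at the reactant end and a C9-N1 distance of 1.50 Å in the transition structure. The guess of 1.62 Å for C9-N1 was 0.12 Å too long. Zero-point energy is left out of the electronic energies, and a hydrogen moves in this step. The drawing leaves out a hydrogen bond from the former H3 to N1, present at the end. A hydrogen bond that is not drawn joins a hydroxyl hydrogen that stays on its atom to O3 at all three points. At the end of this path the imidazole has left the carbon; a shallow tetrahedral adduct on the way is not ruled out at the reference level.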